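Start with the drawing, `CC(C)[N:2]=[N+:7]=[N-:5].C[C:3]#[CH:1]>>CC(C)[n:2]1[n:7][n:5][cH:1][c:3]1C`: an isopropyl group sits on N2, a methyl group on C3, a hydrogen on C1. As drawn, from left to right, this step is a 1,3-dipolar cycloaddition of an azide to an alkyne.

The azide `CC(C)[N:2]=[N+:7]=[N-:5]` is a chain of three nitrogens, N2, N7 and N5, with the formal plus charge on the central N7 and the formal minus charge on the terminal N5. Propyne, `[CH:1]#[C:3]C`, has its triple bond between the terminal C1 and the inner C3. Two bonds form: N2-C3 ties the isopropyl-bearing nitrogen to the methyl-bearing carbon, and N5-C1 ties the terminal nitrogen to the carbon with the hydrogen. The product `C[c:3]1[cH:1][n:5][n:7][n:2]1C(C)C` is a triazole, a five-membered ring of N2, N7, N5, C1 and C3, with the isopropyl and methyl groups on neighbouring ring atoms. C3-C1, triple in propyne, is a ring bond there.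

No structure was relaxed in a solvent model: each such model acts on the gas-phase geometries as they are; barriers are heights above the separated molecules; every barrier here is an electronic energy at B3LYP-D3(BJ)/def2-SVP. From a conductor-like polarizable continuum model of acetonitrile to the SMD (solvation model based on density) continuum model of acetonitrile this step's barrier goes from 16.4 kcal/mol to 15.4 kcal/mol: a change of -1.0 kcal/mol. With 465 steps of this class counted, the same change of model shifts the barrier by -1.1 kcal/mol in the median, and by -1.3 kcal/mol to -0.8 kcal/mol in eight of ten; this step is one of the counted; it lies within that span. If a further step of this class is in question, to get the barrier in the SMD model of acetonitrile, take 1.1 kcal/mol off the one in the conductor-like model of acetonitrile; the margin on that is 0.3 kcal/mol, the farthest that the span runs from its median; the margin takes up the spread of the shift: how near a continuum model comes to a real solvent is another matter. Taking this step as the case, 16.4 kcal/mol less 1.1 kcal/mol is 15.3 kcal/mol; the calculation in the SMD model of acetonitrile gives 15.4 kcal/mol, and that leaves 0.1 kcal/mol, inside the margin; the barrier in the conductor-like model of acetonitrile, left as it is, lies 1.0 kcal/mol from the value computed in the SMD model of acetonitrile.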